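Which groups sit on and next to the reacting atoms? Read them off the drawing: `C[N:1]([C:7]#N)[C:9](=O)[N:8](C)C>>C[N:1]=[C:9]=O.C[N:8](C)[C:7]#N`. This step is classed by the bonds that change in it: a carbon-nitrogen bond forms, two carbon-nitrogen bonds break and a carbon-nitrogen single bond becomes a double bond; the other members are steps that start from one molecule, taken from a public data set and computed anew, that share this pattern. For the class it counts which bonds change and which of them share an atom, nothing else in the molecule; no member has more than 10 non-hydrogen atoms.

You start from a single molecule, a urea with a cyano group on one of its two nitrogens. Look at N1: it carries a methyl group, the cyano carbon C7 and the carbonyl carbon C9. What sits on C9? The carbonyl oxygen, and C9 stands between N1 and N8. And on N8? Two methyl groups, with C9 as its third neighbour. Now compare the two sides of the arrow and ask which bonds must change. The cyano group has to pass from one nitrogen to the other: N8-C7 forms and N1-C7 breaks. The link between C9 and N8 has to go as well, so N8-C9 breaks, and N1-C9 rises to a double bond. At the saddle point, the reacting atoms N1, C7, N8 and C9 form a ring of four atoms. What comes out? Two molecules: methyl isocyanate, in which N1 now bears a double bond to C9, and dimethylcyanamide, in which N8 now bears the cyano group.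

Electronic energies in the gas phase, barriers from the minimum at the reactant end of the path; both levels on geometries from B3LYP-D3(BJ)/def2-SVP. From B3LYP/def2-SVP to B3LYP-D3(BJ)/def2-SVP this step's barrier goes from 51.7 kcal/mol to 51.1 kcal/mol: by -0.6 kcal/mol. In its class, 162 steps computed alike, the same change comes to -0.7 kcal/mol in the median and to between -1.6 kcal/mol and +0.2 kcal/mol in eight of ten: this step lies inside that span. A median move of -0.7 kcal/mol is less than the scatter around it: the allowance counts for more than the median; for a next step computed alike expect the barrier at B3LYP-D3(BJ)/def2-SVP within 0.9 kcal/mol of its barrier at B3LYP/def2-SVP plus the class's median: in the class itself that held for eight of ten or more of the steps. Left as it stands, this step's 51.7 kcal/mol at B3LYP/def2-SVP lies 0.6 kcal/mol from its barrier at B3LYP-D3(BJ)/def2-SVP; adding the median gives 51.0 kcal/mol and leaves 0.1 kcal/mol: within the allowance. This step belongs to the 162 steps counted.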